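Which groups sit at the reacting atoms? In the ketone `CC[C:8](C1CC1)=[O:1]`, the carbonyl carbon C8 carries an ethyl group and a cyclopropyl group, and O1 is double-bonded to it. In `[CH:5]#[N+:2][S-:7]`, the carbon C5 carries a hydrogen atom and a triple bond to N2. N2 bears a formal positive charge, and its neighbour S7 bears a formal negative charge.

What does the step make of these two molecules? The reaction as drawn is `[CH:5]#[N+:2][S-:7].CC[C:8](C1CC1)=[O:1]>>CC[C@:8]1(C2CC2)[S:7][N:2]=[CH:5][O:1]1`. The step drawn here, read from left to right, is a 1,3-dipolar cycloaddition of a nitrile sulfide to a carbonyl group.

Which bonds are new on the product side, and which are gone? Two bonds form: C5-O1 and S7-C8. No link between two atoms is gone. O1-C8 drops to a single bond, and C5-N2, triple on the reactant side, is drawn double on the product side.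

What stands on the product side? The product `CC[C@@:8]1(C2CC2)[O:1][CH:5]=[N:2][S:7]1` is a single molecule that holds a five-membered ring with oxygen, sulfur and nitrogen among its members, and it bears no formal charges. C8 now has four different partners: the ethyl group, the cyclopropyl group, O1 and S7. The drawing gives this centre one configuration.

Both levels are run on one set of geometries, from B3LYP-D3(BJ)/def2-SVP; electronic energies in the gas phase are used throughout; reaction energies are differences between the separate, relaxed molecules of the two sides. At B3LYP-D3(BJ)/def2-SVP this step's reaction energy is -30.9 kcal/mol; at B3LYP-D3(BJ)/def2-TZVP it is -27.9 kcal/mol: the reaction energy shifts by +3.0 kcal/mol. Over 63 counted steps of this class, the same change of level shifts the reaction energy by +2.9 kcal/mol in the median, by +2.2 kcal/mol to +3.5 kcal/mol in eight of ten; this step, one of those counted, lies inside that span. For a further step of this class, the reaction energy at B3LYP-D3(BJ)/def2-TZVP is estimated as the one at B3LYP-D3(BJ)/def2-SVP plus 2.9 kcal/mol, give or take 0.7 kcal/mol, that span's farthest reach from its median; such a margin covers the move from one level to the other and says nothing of the error left at the second. For this step the rule yields -30.9 kcal/mol plus 2.9 kcal/mol, that is -28.0 kcal/mol, against -27.9 kcal/mol at B3LYP-D3(BJ)/def2-TZVP, 0.1 kcal/mol away, inside the margin. This step's reaction energy is better taken from ωB97M-V/def2-TZVP, which on the same geometries gives -37.3 kcal/mol.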